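`O=[CH:8][NH:6][CH3:2]`

Four atoms make up the ring in which the bonds of this step change at the saddle point: C2, N6, C8 and H2. The reaction as drawn is `O=[CH:8][NH:6][CH3:2]>>[NH:6]=[CH2:2].O=[CH2:8]`. The steps classed with this one are steps that start from one molecule, taken from two public data sets and computed anew; they share one pattern of bonds with it: a carbon-hydrogen bond forms, a carbon-hydrogen bond breaks, a carbon-nitrogen bond breaks and a carbon-nitrogen single bond becomes a double bond. The sorting looks at the changing bonds and at which of them share an atom, at nothing beyond in the molecule; the members hold up to 10 non-hydrogen atoms. The reactant is a formamide with a methyl group on its nitrogen, one neutral molecule with no ring as drawn. N6 stands between the two carbons: it is joined to the formyl carbon C8 and to the methyl carbon C2, and it bears one hydrogen. C8 carries a doubly bonded oxygen and one hydrogen of its own. C2 carries three hydrogens, and H2 is one of them. Two bonds break, C2-H2 at the methyl carbon and N6-C8 at the formyl carbon. One bond forms: C8-H2, which joins the formyl carbon to the hydrogen that C2 gives up. C2-N6, a single bond in the reactant, rises to a double bond. What is new is a pair of separate molecules: methanimine `[CH2:2]=[NH:6]`, where C2 bears two hydrogens and N6 one, and formaldehyde `[CH2:8]=O`, where C8 now bears two hydrogens beside the oxygen. Both barriers count from the minimum at the reactant end of the path, at B3LYP-D3(BJ)/def2-SVP, with geometries and harmonic frequencies of that level, as an ideal gas at 298.15 K and 1 atm; in this class one molecule passes through the saddle point. A Gibbs free energy of activation adds to the electronic barrier the changes in zero-point energy, thermal enthalpy and, times minus the temperature, entropy. -3.7 kcal/mol: that is the correction of this step, whose barrier is 92.4 kcal/mol in electronic energy and 88.7 kcal/mol in free energy. Over 83 counted steps of the class: a median correction of -3.5 kcal/mol, -5.1 kcal/mol to -2.4 kcal/mol for four in five; this step's correction lies inside that range. Taking 3.5 kcal/mol off the electronic barrier of each of these steps gave the one in free energy to within 1.6 kcal/mol in at least four cases in five: the margin to keep. Tried on this step: 92.4 kcal/mol with 3.5 kcal/mol taken off comes to 88.9 kcal/mol; the calculation gives 88.7 kcal/mol: 0.2 kcal/mol off, inside the margin.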